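Read from left to right, `[CH3:9][OH:8].C/[CH:4]=[N:1]/c1ccc(F)cc1>>[CH2:9]=[O:8].C[CH2:4][NH:1]c1ccc(F)cc1` sets methanol, `CO`, beside an imine, `C/C=N/c1ccc(F)cc1`. As drawn, from left to right, this step is an uncatalysed transfer of two hydrogens from an alcohol to an imine.

The carbon of methanol, C9, carries O8, the named hydrogen H9 and two further hydrogens. O8 is bonded to C9 and H8. In the imine, C4 and N1 share a double bond. C4 bears a methyl group and one hydrogen, while N1 bears a para-fluorophenyl group: a six-membered benzene ring joined to N1 through one ring carbon, with a fluorine on the ring carbon para to that position. N1 carries no hydrogen as drawn. The methyl group and the aryl group are drawn trans across the double bond.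

The labels show which atoms exchange partners. H9-C9 breaks and H9-C4 forms, which takes one hydrogen from carbon to carbon. O8-H8 breaks and H8-N1 forms, which takes the other hydrogen from oxygen to nitrogen. C9-O8 rises to a double bond, and C4-N1 drops to a single bond. The changes are confined to two neighbouring atoms in each molecule, C9 and O8 in methanol, C4 and N1 in the imine. The methyl group on C4, the benzene ring and its fluorine stand outside the list of bonds that change. The drawing fixes which bonds change and leaves open the order in which they do so.

On the right stand formaldehyde, `[CH2:9]=[O:8]`, whose C9 now bears two hydrogens and a double bond to O8, and an amine, `C[CH2:4][NH:1]c1ccc(F)cc1`, in which C4 is the methylene carbon of a new ethyl group, holding the former H9, and N1 holds the former H8 beside that ethyl group and the para-fluorophenyl group.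

Both barriers count from the separated molecules, at B3LYP-D3(BJ)/def2-SVP, with geometries and harmonic frequencies of that level, as ideal gases at 298.15 K and 1 atm each; in this class two molecules meet at the saddle point. From electronic to Gibbs free energy a barrier adds three changes: zero-point energy, thermal enthalpy, and entropy times minus the temperature. The barrier goes from 18.5 kcal/mol in electronic energy to 29.5 kcal/mol in free energy: by +11.0 kcal/mol. Two molecules become one unit at the saddle point, so free motion turns into vibration: the entropy term alone comes to +13.4 kcal/mol. In the 76 reactions counted for this class the median correction is +10.6 kcal/mol, four in five from +10.0 kcal/mol to +12.3 kcal/mol; here it lies inside that range. Among these reactions a correction of +10.6 kcal/mol brought the electronic barrier to the one in free energy, within a margin of 1.7 kcal/mol, in at least four cases in five. Here: 29.1 kcal/mol by the sum, 29.5 kcal/mol by the calculation: 0.4 kcal/mol apart, inside the margin. This step's electronic barrier is better taken from ωB97M-V/def2-TZVP, which on the same geometries gives 29.7 kcal/mol.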